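The reactant side is an isourea: a central carbon carries a tert-butoxy group, an amino group and a double bond to a nitrogen that bears a methyl group. The product side is a urea with the tert-butyl group on that methylated nitrogen. The whole change is `C/[N:7]=[C:8](\N)[O:6][C:1](C)(C)C>>C[N:7]([C:8](N)=[O:6])[C:1](C)(C)C`. C1-O6 breaks and C1-N7 forms, and the reacting atoms make a ring of four atoms at the transition state.

The Wiberg bond orders (IAO basis, at B3LYP-D3(BJ)/def2-SVP) of the bonds that change, each at the reactant end of the path, at the transition state and at the product end: C1-N7 0.00, 0.25, 0.94; C1-O6 0.87, 0.30, 0.00; C8-O6 1.06, 1.33, 1.62; C8-N7 1.68, 1.45, 1.15. C1 is the quaternary carbon of the tert-butyl group, O6 the ether oxygen that holds it in the reactant, and N7 the imine nitrogen with the methyl group. For these two bonds at C1, at the transition state C1-O6, which breaks, has gone through 66% of its change in bond order, the most among the bonds that form or break, and C1-N7, which forms, through 27%, the least. The synchronicity at the transition state is 0.57: it is counted only over the bonds that form or break (C1-N7 and C1-O6), not over those that only change their order, and 1 would mean that all of them have gone through the same share of their change in bond order.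

Atom by atom, the IAO charge, at B3LYP-D3(BJ)/def2-SVP, in e at the reactant end of the path, the transition state, the product end: C1 0.25, 0.29, 0.16; O6 -0.37, -0.55, -0.53; C8 0.43, 0.46, 0.48; N7 -0.43, -0.44, -0.22. O6 stands between the tert-butyl carbon C1 and the central carbon C8, and in the product it is the carbonyl oxygen of the urea. The calculation finds that on the way to the transition state O6 has become more negative by 0.18 e: the largest such shift among the labelled atoms. The larger part of the shift in charge on the labelled atoms takes place after the transition state. Added up over the changing bonds that end at one atom, the Wiberg orders at the reactant end of the path, at the transition state and at the product end come to: O6 (C1-O6 and C8-O6): 1.93, 1.63, 1.62, at the transition state neither lowest nor highest by as much as 0.10.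

For the passage of the tert-butyl group from O6 to N7 through the ring of four atoms, the computed path has a 53.7 kcal/mol barrier in electronic energy above the minimum at the reactant end of the path at ωB97M-V/def2-TZVP//B3LYP-D3(BJ)/def2-SVP in the gas phase.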